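On seeing the structures the forecaster thought of the silyl group on the saturated ring carbon. The step as drawn is `C[Si](C)(C)[C:9]1=[CH:6][CH:2]=[CH:4][C@@H:3]1[SiH3:8]>>C[Si](C)(C)[C@@:9]1([SiH3:8])[CH:6]=[CH:2][CH:4]=[CH:3]1`. In the reactant the five-membered ring holds C3, the saturated carbon, which carries one hydrogen and the silyl silicon Si8. Its ring neighbour C9 is an alkene carbon bearing the trimethylsilyl group. C9 is double-bonded to C6, and C2 and C4 share the second ring double bond. In the product C9 is the saturated carbon and carries both silicon groups, while the double bonds lie between C6 and C2 and between C3 and C4. The ring keeps its five atoms on both sides of the arrow, and the trimethylsilyl group stays on C9. Reading across the arrow, Si8-C9 forms and Si8-C3 breaks. C3-C4 and C6-C2 each rise to a double bond, and C9-C6 and C2-C4 each drop to a single bond.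

As drawn, from left to right, this step is a [1,5]-sigmatropic shift of a silyl group around a cyclopentadiene ring.

The forecaster reasoned that silicon suits this kind of move. It thought that large, diffuse valence orbitals could bond to two carbons at once. The forecaster pictured the long carbon-silicon bonds letting the silicon lean over the ring edge with ease. From this one would expect a barrier lower than for a hydrogen or alkyl shift in the same ring. The trimethylsilyl group on the receiving carbon C9 was thought to raise that barrier slightly. Both bonds to silicon should be stretched beyond a normal carbon-silicon single bond at the transition state. The silicon should sit roughly over the midpoint of the C3 to C9 edge. The forecaster concluded that a silicon shared nearly equally between the two carbons would make the transition state central.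

The calculation can now be taken item by item, and the height of the climb comes at the start. The level is M06-2X/def2-TZVP//B3LYP-D3(BJ)/def2-SVP in the gas phase and the energies are given in electronic energy, unless something else is named; a barrier is counted from the reactant at its lowest located minimum. For this step the calculation gives a barrier of 9.5 kcal/mol in electronic energy above the reactant at its lowest located minimum at M06-2X/def2-TZVP//B3LYP-D3(BJ)/def2-SVP in the gas phase. The blind forecast of 15.0 kcal/mol for the barrier in electronic energy above the reactant at its lowest located minimum at M06-2X/def2-TZVP//B3LYP-D3(BJ)/def2-SVP in the gas phase lies 5.5 kcal/mol over the calculated value.

What separates the two ends of the step? Here the computed value is a reaction energy of -4.7 kcal/mol in electronic energy between the separate, relaxed molecules of the two sides at M06-2X/def2-TZVP//B3LYP-D3(BJ)/def2-SVP in the gas phase. And how many stages lie between those ends? The path runs in one stage.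

Where does the silicon stand along the way? The geometry opens with Si8-C3 measuring 1.92 Å at the reactant end of the path. Next comes Si8-C3 measuring 2.11 Å at the transition state, and the forecast of 2.30 Å for Si8-C3 is 0.19 Å longer than the calculated value. For the bond being made, the optimised structure has Si8-C9 measuring 2.18 Å, and the forecast of 2.42 Å for Si8-C9 is 0.24 Å longer than the calculated value. Si8-C3 at the transition state, 2.11 Å, is shorter than Si8-C9, 2.18 Å. The path closes with Si8-C9 measuring 1.90 Å at the product end of the path.

The remaining questions concern the electrons, and charges are IAO charges and bond orders are Wiberg bond orders in the IAO basis, at B3LYP-D3(BJ)/def2-SVP. What of the three atoms in play? The migrating silicon carries a charge of 0.65 e on Si8 at the reactant end of the path and a charge of 0.68 e on Si8 at the transition state. The carbon it leaves carries a charge of -0.34 e on C3 at the reactant end of the path and a charge of -0.25 e on C3 at the transition state. The carbon it reaches carries a charge of -0.30 e on C9 at the reactant end of the path and a charge of -0.37 e on C9 at the transition state.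

The bonds of the ring come next. The pair drawn as gaining a double bond appears as C3-C4 with a bond order of 1.31 and C6-C2 with a bond order of 1.43. The pair drawn as losing one appears as C9-C6 with a bond order of 1.35 and C2-C4 with a bond order of 1.47. The two bonds to silicon stand as Si8-C9 with a bond order of 0.40 and Si8-C3 with a bond order of 0.47.

How far have these two bonds come? Si8-C9 has covered 46% of the way to its product bond order, and Si8-C3 has covered 44% of the way to its product bond order. The two forming and breaking bonds have made 45% of their change in bond order on average, with a synchronicity of 0.99 at the transition state. The blind forecast that the transition state would be central holds: the transition state is central.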